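Notes on one pair. Methyl member: `C[C@@H]1[C@@H](C)[C@H:8]2[CH:5]=[N:1][C@:7]1(C)[N:9]=[N:6]2>>C[C@@H]1[C@@H](C)[CH:8]=[CH:5][N:1]=[C:7]1C.[N:6]#[N:9]`. Methylthio member: `CS[C@H]1[C@H](C)[C@@:7]2(C)[N:1]=[CH:5][C@@H:8]1[N:6]=[N:9]2>>CS[C@H]1[C@H](C)[C:7](C)=[N:1][CH:5]=[CH:8]1.[N:6]#[N:9]`. Taken from left to right as drawn, each of the two reactions is a retro-Diels-Alder loss of dinitrogen from the bridged adduct of an azine and an alkene or allene.

What stays the same in both: the labelled atoms and every bond change among them. The left-hand side is one bridged bicyclic molecule with bridgeheads C7 and C8. Three two-atom bridges join them: N1 and C5, double-bonded to each other, with N1 on C7 and C5 on C8; N9 and N6, also double-bonded to each other, with N9 on C7 and N6 on C8; and a pair of saturated ring carbons. The right-hand side is two separate molecules. One is dinitrogen, made of N6 and N9. The other is a six-membered monocycle with one nitrogen in the ring. Gone on the right: C7-N9 and N6-C8. C7-N1 rises to a double bond, C8-C5 rises to a double bond, C5-N1 drops to a single bond, and N9-N6 becomes a triple bond. The changed group sits on the saturated ring carbon bonded to C8: a methyl group in the methyl member, a methylthio group in the methylthio member. That carbon stays bonded to C8 on both sides and its own bonds are untouched, so the group stands next to an atom whose bonds change, and on none itself.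

A reaction energy is, for both members, the difference between the separate, relaxed molecules of the two sides, left-hand side subtracted from right-hand side; only the kind of energy changes; level and medium stay B3LYP-D3(BJ)/def2-SVP and the gas phase; a difference of 1.0 kcal/mol or less is too close to call; above that, the lower reaction energy is the more negative or less positive one; reactants and products keep the structures optimised at B3LYP-D3(BJ)/def2-SVP, where their harmonic frequencies are computed as well; a molecule's zero-point-corrected energy takes in, beside the electronic energy, the energy that its harmonic vibrations keep at absolute zero. For the reaction energy in electronic energy the calculation returns -31.5 kcal/mol for the methyl member and -32.7 kcal/mol for the methylthio member: a difference of 1.2 kcal/mol, and the methylthio member lies lower. In the zero-point-corrected energy the methyl member shows a reaction energy of -35.5 kcal/mol, the methylthio member one of -36.6 kcal/mol; the difference comes to 1.1 kcal/mol, and the lower value belongs to the methylthio member. Subtracting the methyl member's reaction energy from the methylthio member's gives the energy of a formal exchange: the methylthio member's reaction forwards, the methyl member's backwards. On going from electronic energy to the zero-point-corrected energy the reaction energy of the methyl member shifts by -4.0 kcal/mol, the one of the methylthio member by -3.9 kcal/mol; that takes the difference from -1.2 kcal/mol to -1.1 kcal/mol: a change of 0.1 kcal/mol. Within the class (416 counted pairs from 385 reactions), a pair's difference changes by a median of 0.1 kcal/mol, against 4.1 kcal/mol for a reaction energy alone, both as sizes; in eight pairs out of ten the change is 0.2 kcal/mol or less; a lower member can be named in electronic energy in 191 pairs: in the zero-point-corrected energy the same member is lower in 183, the other in none, and the call is too close in 8; this pair is one of the pairs counted for the class. For a pair of the class that was not counted, no correction is applied: the difference in electronic energy is taken over in the zero-point-corrected energy, and eight times out of ten that misses by 0.2 kcal/mol or less; the lower member stays the lower in 183 of 191 pairs that can be ranked; a difference changes by 0.1 kcal/mol in the median, a reaction energy on its own shifts by 4.1 kcal/mol: at least twice as much; the 0.2 kcal/mol reflects how the differences scatter, not how accurate the harmonic treatment is. The rule, applied to this pair, misses by 0.1 kcal/mol, within the 0.2 kcal/mol allowed; and the methylthio member keeps the lower reaction energy from electronic energy to the zero-point-corrected energy.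

How often such an estimate holds was counted on some computed cases of the class; for further cases it may hold less often.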